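In the step `O=[C:4]=[CH:2]c1cccs1.COC(=O)OC[CH:3]=[O:7]>>COC(=O)OC[C@@H:3]1[C@H:2](c2cccs2)[C:4](=O)[O:7]1`, a thiophene ring sits on C2, the carbon of the ketene `O=[C:4]=[CH:2]c1cccs1` that also bears one hydrogen, and the ring is attached through the carbon next to its sulfur. C4, the other ketene carbon, has two double bonds, one to C2 and one to an unlabelled oxygen. The aldehyde `COC(=O)OC[CH:3]=[O:7]` supplies C3 and O7: C3 bears one hydrogen and a methylene group and is double-bonded to O7. The methylene carbon links C3 through an oxygen to a methyl carbonate group, and that group has no atom among the labelled ones.

Two bonds form on the way to the product `COC(=O)OC[C@H:3]1[O:7][C:4](=O)[C@H:2]1c1cccs1`. C2-C3 joins the thiophene-bearing ketene carbon to the aldehyde carbon, and C4-O7 joins the central ketene carbon to the aldehyde oxygen. Each new bond therefore links an atom of one reactant to an atom of the other. C2-C4 drops to a single bond, and C3-O7 drops to a single bond. Read around the ring of the product, the atoms run C3, C2, C4, O7, and O7 is bonded back to C3. This ring has four atoms, three carbons and one oxygen, and it is a lactone: C4 is bonded to C2 and O7 and keeps its double bond to the unlabelled oxygen. The thiophene ring stays on C2 and the methylene carbonate arm stays on C3, so these two substituents stand on neighbouring ring carbons. Both C2 and C3 are stereocentres in the product as drawn. Every hydrogen remains on the atom that carried it in the reactants. How high is the barrier to these bond changes?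

Energies are electronic, at B3LYP-D3(BJ)/def2-SVP; the barrier is counted from the complex of the two partners; each number in a solvent rests on single points at the gas-phase geometries and is set against the gas phase; 0.5 kcal/mol or less counts as about the same. For the optimised saddle point, the calculation finds a barrier of 22.7 kcal/mol in the gas phase. For acetonitrile, the conductor-like model lowers the barrier by 0.6 kcal/mol; SMD lowers it by 0.8 kcal/mol. For toluene, the conductor-like model lowers the barrier by 0.2 kcal/mol; SMD lowers it by 0.3 kcal/mol: both count as about the same as in the gas phase. Between the two solvents in the conductor-like model the barrier differs by 0.4 kcal/mol, which counts as about the same. Charges are IAO charges. The labelled atoms as drawn are C2 and C4 of the ketene and C3 and O7 of the aldehyde; C2-C3 and C4-O7 form at them, while C2-C4 drops to a single bond and C3-O7 drops to a single bond. The labelled atoms bear 0.14 e less charge, whatever its sign, at the transition state than at the reactant end of the path. Take 100 steps computed alike whose labelled atoms bear over 0.10 e less charge, signs aside, at the transition state: acetonitrile in the conductor-like model lowers the barrier in 31 of them, leaves it about the same in 35 and raises it in 34; this step is among the 31 with the lower barrier; in SMD acetonitrile lowers this step's barrier.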